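The question is how high the barrier of the step `O=[N+]([O-])c1cccc(C[CH2:3][C:6](=O)[CH:2]=[N+:5]=[N-:9])c1>>[N:9]#[N:5].O=[N+]([O-])c1cccc(C[CH2:3][CH:2]=[C:6]=O)c1` stands and what kind of number that barrier is.

C2 holds one hydrogen and the diazo group, whose nitrogens are N5 and N9. Next to C2 stands the carbonyl carbon C6, which also carries the methylene carbon C3. A second methylene joins C3 to a benzene ring with a nitro group on it. As drawn, from left to right, this step is a Wolff rearrangement. C2-N5 breaks, N5-N9 goes from a double to a triple bond, and dinitrogen leaves. C3-C6 breaks and C3-C2 forms, which moves C3 from C6 to C2. C6-C2 gains double-bond character, and C6 keeps its oxygen as the end of the ketene.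

The forecaster reasoned that a primary alkyl carbon at C3 would migrate less easily than a hydride or aryl group but would face no prohibitive cost. It expected the nitro group to act as a spectator because a methylene would insulate the ring. The forecaster expected the barrier to reflect mainly the cost of stretching C2-N5 before the alkyl shift could get far. The forecaster judged the diazo group to be a store of energy. It expected dinitrogen and the ketene to repay the lost bonds and thought the step would run clearly downhill.

Now the numbers: energies are given in electronic energy at ωB97M-V/def2-TZVP//B3LYP-D3(BJ)/def2-SVP in the gas phase, unless something else is named, and a barrier is counted from the reactant at its lowest located minimum. The calculation finds a barrier in electronic energy above the reactant at its lowest located minimum at ωB97M-V/def2-TZVP//B3LYP-D3(BJ)/def2-SVP in the gas phase that comes to 35.1 kcal/mol. The blind forecast of 28.0 kcal/mol for the barrier in electronic energy above the reactant at its lowest located minimum at ωB97M-V/def2-TZVP//B3LYP-D3(BJ)/def2-SVP in the gas phase was 7.1 kcal/mol too low.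

The kinds of energy come next, beginning with a barrier in electronic energy with zero-point energy above the reactant at its lowest located minimum at ωB97M-V/def2-TZVP//B3LYP-D3(BJ)/def2-SVP in the gas phase that comes to 31.7 kcal/mol. The enthalpy of activation is the heat content of the saddle point minus that of the reactant, with zero-point and thermal energy included. For this quantity the calculation arrives at a barrier in enthalpy above the reactant at its lowest located minimum at ωB97M-V/def2-TZVP//B3LYP-D3(BJ)/def2-SVP in the gas phase that comes to 32.2 kcal/mol. Free energy brings a barrier in free energy (harmonic, 1 atm) above the reactant at its lowest located minimum at ωB97M-V/def2-TZVP//B3LYP-D3(BJ)/def2-SVP in the gas phase that comes to 31.2 kcal/mol. The other standard state has a barrier in free energy (harmonic, 1 M) above the reactant at its lowest located minimum at ωB97M-V/def2-TZVP//B3LYP-D3(BJ)/def2-SVP in the gas phase that comes to 31.2 kcal/mol. The treatment of low modes yields a barrier in free energy (low modes after Grimme, 1 atm) above the reactant at its lowest located minimum at ωB97M-V/def2-TZVP//B3LYP-D3(BJ)/def2-SVP in the gas phase that comes to 31.3 kcal/mol. With that treatment the other standard state has a barrier in free energy (low modes after Grimme, 1 M) above the reactant at its lowest located minimum at ωB97M-V/def2-TZVP//B3LYP-D3(BJ)/def2-SVP in the gas phase that comes to 31.3 kcal/mol.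

The starting point of the count is a separate matter. The minimum at the reactant end of the path is a starting point of its own, and from it the step has a barrier in electronic energy above the minimum at the reactant end of the path at ωB97M-V/def2-TZVP//B3LYP-D3(BJ)/def2-SVP in the gas phase that comes to 35.1 kcal/mol.

The step ends with a -33.1 kcal/mol reaction energy in electronic energy between the minima at the two ends of the path at ωB97M-V/def2-TZVP//B3LYP-D3(BJ)/def2-SVP in the gas phase. The geometry method gives a -23.3 kcal/mol reaction energy in electronic energy between the minima at the two ends of the path at B3LYP-D3(BJ)/def2-SVP in the gas phase. The separate products have a -31.6 kcal/mol reaction energy in electronic energy between the separate, relaxed molecules of the two sides at ωB97M-V/def2-TZVP//B3LYP-D3(BJ)/def2-SVP in the gas phase. The blind forecast of -22.0 kcal/mol for the reaction energy in electronic energy between the separate, relaxed molecules of the two sides at ωB97M-V/def2-TZVP//B3LYP-D3(BJ)/def2-SVP in the gas phase was 9.6 kcal/mol too high.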